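`[CH2:9]=[N+:4]=[N-:8].C/[CH:1]=[CH:6]/C>>C[C@H:1]1[CH2:9][N:4]=[N:8][C@@H:6]1C`

`[CH2:9]=[N+:4]=[N-:8].C[Si](C)(C)/[CH:6]=[CH:1]/C>>C[Si](C)(C)[C@@H:6]1[N:8]=[N:4][CH2:9][C@H:1]1C`

The pair shown is made of two reactions of a single class: each time, from left to right as drawn, a 1,3-dipolar cycloaddition of a diazo compound to an alkene.

The single change between the two drawings stands on C6: the methyl member has a methyl group there, the trimethylsilyl member a trimethylsilyl group, joined to C6 through its silicon atom. The left-hand side of each reaction holds two separate molecules. One is the diazo compound, the chain C9, N4, N8, with a methylene end at C9, a double bond from C9 to N4, a double bond from N4 to N8, a formal positive charge on N4 and a formal negative charge on N8. The other is the alkene, with its double bond between C1 and C6. The right-hand side of each reaction holds a single neutral molecule, a five-membered ring of C1, C9, N4, N8 and C6. Two bonds are new there: C9-C1 forms, and N8-C6 forms. C9-N4 drops to a single bond, and C1-C6 drops to a single bond. The formal charges on N4 and N8 are gone. The changed group sits directly on C6, an atom whose bonds change, on both sides: on the left on a carbon of the alkene double bond, on the right on a ring carbon bonded to N8 and C1.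

Lower means more negative or less positive, and a lower member is named only where the two differ by more than 1.0 kcal/mol; what is compared throughout is the reaction energy at B3LYP-D3(BJ)/def2-SVP in the gas phase; neither kind of energy has structures of its own: structures and harmonic frequencies are those of B3LYP-D3(BJ)/def2-SVP; right-hand side less left-hand side, taken between the separate, relaxed molecules of the two sides: that is either member's reaction energy; a molecule's zero-point-corrected energy takes in, beside the electronic energy, the energy that its harmonic vibrations keep at absolute zero.

For the reaction energy in electronic energy the calculation returns -33.0 kcal/mol for the methyl member and -34.3 kcal/mol for the trimethylsilyl member; the trimethylsilyl member's reaction energy is the lower of the two, by 1.3 kcal/mol.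

In the zero-point-corrected energy the methyl member shows a reaction energy of -26.9 kcal/mol, the trimethylsilyl member one of -28.6 kcal/mol, so that the trimethylsilyl member lies 1.7 kcal/mol lower.

The difference, the trimethylsilyl member's reaction energy less the methyl member's, is itself a reaction energy: that of a formal exchange, the trimethylsilyl member's reaction run forwards and the methyl member's run backwards.

Between electronic energy and the zero-point-corrected energy the shifts in reaction energy are +6.1 kcal/mol for the methyl member, +5.7 kcal/mol for the trimethylsilyl member; with its sign, the difference is -1.3 kcal/mol before and -1.7 kcal/mol after the change, 0.4 kcal/mol apart.

Within the class (134 counted pairs from 154 reactions), 0.2 kcal/mol is the median size of a difference's change, 5.4 kcal/mol that of a reaction energy's shift; in eight pairs out of ten the change is 0.4 kcal/mol or less; ranking is possible in electronic energy for 94 pairs: in the zero-point-corrected energy the ranking comes out the same in 89, opposite in none, too close to call in 5; the pairs counted for the class include this pair.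

In the case of one more pair from this class, the difference in the zero-point-corrected energy can be put equal to the one in electronic energy, a rule that is off by 0.4 kcal/mol or less eight times out of ten; in 89 of the 94 ranked pairs the lower member stays the same; single reaction energies are shifted at least twice as much, 5.4 kcal/mol against 0.2 kcal/mol in the median; the 0.4 kcal/mol reflects how the differences scatter, not how accurate the harmonic treatment is.

Carried over unchanged, this pair's difference would be off by 0.4 kcal/mol, within the 0.4 kcal/mol allowed; and the trimethylsilyl member keeps the lower reaction energy from electronic energy to the zero-point-corrected energy.

How often such an estimate holds was counted on some computed cases of the class; for further cases it may hold less often.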